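`[O:4]=[C:7]=[CH2:1].C[NH:9][N+:8]#[C-:6]`

Five atoms make up the ring of reacting atoms at the saddle point: C1, C7, N9, N8 and C6. The two reactants are `[O:4]=[C:7]=[CH2:1]` and `C[NH:9][N+:8]#[C-:6]`. In the former, C7 stands between the methylene carbon C1 and the oxygen O4, with a drawn double bond to each. In the latter, the terminal carbon C6 bears a formal negative charge, N8 a formal positive charge, and N8 is joined to N9, which carries a hydrogen and a methyl group. The product is `C[NH:9][C:7](=[O:4])[CH2:1][C:6]#[N:8]`. Reading one drawing against the other gives the changes. C1-C6 forms, N9-C7 forms, and N9-N8 breaks. C1-C7 drops to a single bond. The atoms C6 and N8 end as a cyano group on C1, and N9 ends as the nitrogen of an amide at C7, all in the same step.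

The saddle point and the minima on both sides of it were optimised at B3LYP-D3(BJ)/def2-SVP, and every other level enters as a single point on those structures. How high is the barrier at the level of the geometries? What does each of the other two levels give for the same structures?

On conventions, what follows is electronic energy at B3LYP-D3(BJ)/def2-SVP in the gas phase wherever nothing else is named, with each barrier counted from the separated molecules. The optimising level yields a barrier in electronic energy above the separated molecules at B3LYP-D3(BJ)/def2-SVP in the gas phase that comes to 20.9 kcal/mol. The next level in the series returns a barrier in electronic energy above the separated molecules at B3LYP/def2-SVP//B3LYP-D3(BJ)/def2-SVP in the gas phase that comes to 26.4 kcal/mol. The remaining level assigns the step a barrier in electronic energy above the separated molecules at M06-2X/def2-TZVP//B3LYP-D3(BJ)/def2-SVP in the gas phase that comes to 26.7 kcal/mol.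

The shifts against the level of the geometries come in the same order. For the one, in electronic energy in the gas phase, the change from B3LYP-D3(BJ)/def2-SVP to B3LYP/def2-SVP//B3LYP-D3(BJ)/def2-SVP raises the barrier, counted from the separated molecules, by 5.5 kcal/mol. For the other, in electronic energy in the gas phase, the change from B3LYP-D3(BJ)/def2-SVP to M06-2X/def2-TZVP//B3LYP-D3(BJ)/def2-SVP raises the barrier, counted from the separated molecules, by 5.8 kcal/mol.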